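Which bonds are made and lost in `CC(C)/[N:1]=[C:6](\C)[N-:8][N+:5]#[C:4]C>>CC(C)[n:1]1[c:4](C)[n:5][n:8][c:6]1C`, and what does the calculation give for this step and for a further step of its class?

As drawn, from left to right, this step is a ring closure of an N-imidoyl nitrile imine to a 4H-1,2,4-triazole.

One new bond has to be made, C4-N1, and no pair of bonded atoms comes apart. Three drawn bond orders change with it, reading the product with localised double bonds: C4-N5 goes from triple to double, C6-N1 drops to a single bond, and N8-C6 rises to a double bond. The reactant is an open chain whose two ends are N1 and C4, running through C6, N8 and N5. It is neutral overall and carries two formal charges, negative on N8 and positive on N5. N1 is doubly bonded to C6 and bears an isopropyl group. C6 bears a methyl group, and C4 has as its neighbours N5 and a second methyl group. The product is a neutral five-membered ring with no formal charges. Its new bond gives N1 three neighbours, namely C4, C6 and the isopropyl carbon, all singly bonded. C4 also has three neighbours, namely N1, N5 and its methyl group.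

Both levels are run on one set of geometries, from B3LYP-D3(BJ)/def2-SVP; a reaction energy is the difference between the reactant and the product, each at its lowest located minimum; the comparison is of electronic energies in the gas phase. At B3LYP-D3(BJ)/def2-SVP this step's reaction energy is -55.8 kcal/mol; at B3LYP-D3(BJ)/def2-TZVP it is -54.3 kcal/mol; that is a shift of +1.5 kcal/mol. Within the class, over 33 counted steps, the shift has its median at +1.2 kcal/mol; +1.0 kcal/mol to +2.2 kcal/mol holds eight of ten; this step, one of those counted, lies inside that span. Given a further step of the class, add 1.2 kcal/mol to its reaction energy at B3LYP-D3(BJ)/def2-SVP to estimate the one at B3LYP-D3(BJ)/def2-TZVP, usually to within 1.0 kcal/mol, that span's farthest reach from its median; such a margin covers the move from one level to the other and says nothing of the error left at the second. For this step the rule yields -55.8 kcal/mol plus 1.2 kcal/mol, that is -54.6 kcal/mol; the calculation at B3LYP-D3(BJ)/def2-TZVP has -54.3 kcal/mol, 0.3 kcal/mol away, inside the margin.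

How often such an estimate holds was counted on some computed cases of the class; for further cases it may hold less often.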